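I start with what is drawn. The first partner is `C=C/[CH:3]=[N+:1](/C)[O-:4]`. A vinyl group sits on C3, a methyl group sits on N1, and O4 carries the negative formal charge. The alkene partner comes in two forms: `C/[CH:9]=[CH:2]/C` for the methyl member and `CO/[CH:2]=[CH:9]/C` for the methoxy member. Both carry a methyl group on C9. The group on C2 is the one change. I write the step out: `C=C/[CH:3]=[N+:1](/C)[O-:4].C/[CH:9]=[CH:2]/C>>C=C[C@@H:3]1[N:1](C)[O:4][C@H:2](C)[C@H:9]1C`. C3-C9 forms. O4-C2 forms. The new ring has five atoms. C2 is an atom that gains a bond, and the varied group sits directly on it. I commit to that placement.

What should this group do? The forecaster reasoned that a methoxy group on C2 would feed lone-pair density into the alkene. It reasoned that C9 would become the nucleophilic end and that C2 would carry positive character. It expected the oxygen lone pairs beside C2 to stabilize that character at the transition state. A methyl group on C2 was expected to give much less of this help. The forecaster concluded that the methoxy member would have the lower barrier, and it guessed a margin for the gap as well.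

What follows is electronic energy at ωB97M-V/def2-TZVP on geometries from B3LYP-D3(BJ)/def2-SVP in the gas phase, with each barrier counted from the separated molecules, wherever nothing else is named. The blind forecast that the methoxy member would have the lower barrier holds: the barrier in electronic energy above the separated molecules at ωB97M-V/def2-TZVP//B3LYP-D3(BJ)/def2-SVP in the gas phase for the methyl member, 17.2 kcal/mol, is higher than that for the methoxy member, 15.7 kcal/mol. The blind forecast of 2.5 kcal/mol for the gap by which the methoxy member would lie below the other, both barriers taken in electronic energy above the separated molecules at ωB97M-V/def2-TZVP//B3LYP-D3(BJ)/def2-SVP in the gas phase, came out 1.0 kcal/mol too large, which counts as a hit. From one member to the other, the barrier in electronic energy above the separated molecules at ωB97M-V/def2-TZVP//B3LYP-D3(BJ)/def2-SVP in the gas phase of the methoxy member lies 1.5 kcal/mol below that of the methyl member.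

I note that and move on. Now I open each transition state and go atom by atom. Charges are IAO charges and bond orders are Wiberg bond orders in the IAO basis, at B3LYP-D3(BJ)/def2-SVP. The varied group sits on C2. I look at that atom next. The charge on C2 at the transition state of the methyl member, -0.05 e, is more negative than that at the transition state of the methoxy member, 0.12 e. Then C9, the other alkene carbon. The calculation places C9 with a charge of -0.17 e at the transition state of the methyl member beside C9 with a charge of -0.19 e at the transition state of the methoxy member.

Now the two forming bonds, C3-C9 and O4-C2. I ask how far they have come, and what sits on C3. The two members are about the same in the mean share of their change in bond order that the two forming bonds have made and the charge on C3, all at the transition state. Within the methyl member I can pin the bonds down. C3-C9 and O4-C2 are about equally far along at the transition state of the methyl member. How evenly do the bonds change in each member? The synchronicity at the transition state of the methoxy member, 0.87, is smaller than that at the transition state of the methyl member, 0.97.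

Next I go to where the step ends, at the ring product. The reaction energy in electronic energy between the separate, relaxed molecules of the two sides at ωB97M-V/def2-TZVP//B3LYP-D3(BJ)/def2-SVP in the gas phase for the methoxy member, -35.8 kcal/mol, is lower than that for the methyl member, -30.7 kcal/mol. One check on the pair of barriers comes here. The barrier in electronic energy above the separated molecules at B3LYP-D3(BJ)/def2-SVP in the gas phase for the methyl member, 13.2 kcal/mol, is higher than that for the methoxy member, 11.8 kcal/mol.

One atom remains, the oxygen that closes onto C2. The charge on O4 at the transition state of the methoxy member, -0.48 e, is more negative than that at the transition state of the methyl member, -0.43 e. Does the charge on O4 at the transition state go with the barrier here?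

In this pair the lower barrier in electronic energy above the separated molecules at ωB97M-V/def2-TZVP//B3LYP-D3(BJ)/def2-SVP in the gas phase goes with the more negative charge on O4 at the transition state.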